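Notes on one step: `Clc1ccc(c([C:6](=[CH2:7])n2ccnc2)c1)OCc1ccsc1Cl.F[C:4](F)F>>c1(ccc(OCc2c(scc2)Cl)c(c1)[C:6](n1ccnc1)[CH2:7][C:4](F)(F)F)Cl`.

C7-C4 has to form, and it is the one new bond. No bond breaks as drawn. C7-C6 drops to a single bond: drawn double on the reactant side, single in the product. In kind, the step is an attack of a carbon radical on the methylene end of a vinyl arene.

Now the neighbours of the reacting atoms. C7 is the bare methylene end of the double bond, with two hydrogens on it. C6, the other alkene carbon, carries two groups: an imidazole ring bonded through a nitrogen, and an aryl ring. That aryl ring has a chlorine and an ether oxygen, and the oxygen reaches through a methylene to a chlorinated thiophene ring. C4 is the radical carbon, with three fluorines on it. In the product C4 is bonded to C7, and the radical carbon is C6, bonded to C7, the aryl ring and the imidazole nitrogen.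

Questions to keep in mind. How close are C7 and C4 at the saddle? Does C7-C6 there look like the double bond or the single one?

In the calculation, the saddle point shows a C7-C4 length of 2.58 Å at the saddle point, with C7-C6 measuring 1.34 Å in the transition structure. For comparison, the reactant has C7-C6 of length 1.33 Å in the path's first minimum. The product has C7-C4 at 1.52 Å at the path's product end, with a C7-C6 length of 1.50 Å at the product end.

How high is that saddle point, and where does the step finish? For the energies, barriers count from the complex of the two partners, in gas-phase free energy (298 K and 1 atm, low modes after Grimme). Both energies and geometries come from OrbMol v2 (a neural network potential). This step has a barrier that comes to 2.4 kcal/mol. Across the whole step the computation shows a reaction energy of -40.9 kcal/mol between the minima at either end. A single conformer and arrangement of the partners was followed, and a lower one may exist. The potential stands in for ωB97M-V in def2-TZVPD.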